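`Br[C:4]([CH:9]=[C:5]=[O:3])=[O:6].[CH2:8]=[O:10]`

Let us start with what has to be made: O6-C8 forms and C5-O10 forms, and nothing is marked as breaking. On the board we have `Br[C:4]([CH:9]=[C:5]=[O:3])=[O:6]` on the left and `[CH2:8]=[O:10]` next to it. O6 is the oxygen of the bromine-bearing carbonyl group at C4, and C5 is the central carbon of the ketene end, held between C9 and O3. Formaldehyde brings C8 and O10. The two new links close a ring, and we draw it as `Br[C:4]1=[CH:9][C:5](=[O:3])[O:10][CH2:8][O:6]1`: a six-membered ring made of C4, C9, C5, O10, C8 and O6, with O3 left outside on C5 and bromine still on C4. Along the way the drawing changes in four other places. C4-C9 rises to a double bond. O6-C4 drops to a single bond, C9-C5 drops to a single bond, and C8-O10 drops to a single bond.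

Now the questions. How high is the saddle point of this step? And from which starting point do we count it, given that two molecules have to meet?

We fix a convention for the board: what follows is electronic energy at ωB97M-V/def2-TZVP on geometries from B3LYP-D3(BJ)/def2-SVP in the gas phase wherever nothing else is named, with each barrier counted from the separated molecules. With that settled, the calculation finds a 5.3 kcal/mol barrier in electronic energy above the separated molecules at ωB97M-V/def2-TZVP//B3LYP-D3(BJ)/def2-SVP in the gas phase.

What if the two partners sit in a complex, and we count from there? For the same saddle point we then write down a 9.5 kcal/mol barrier in electronic energy above the complex of the two partners at ωB97M-V/def2-TZVP//B3LYP-D3(BJ)/def2-SVP in the gas phase.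

How far apart do the two zeros lie at the level of the geometry itself? There, counted from the complex of the two partners the barrier in electronic energy at B3LYP-D3(BJ)/def2-SVP in the gas phase is 5.7 kcal/mol higher than counted from the separated molecules. One caution: in a basis of this size each partner borrows the other's basis functions once the two are close, which lowers the complex and the transition state by a few kcal/mol against the separated molecules (basis-set superposition).

What do other levels make of the same geometries? Side by side, on the geometries optimised at B3LYP-D3(BJ)/def2-SVP, the saddle point's and those of the minima on both sides, the barrier in electronic energy above the separated molecules in the gas phase comes to 0.5 kcal/mol at B3LYP-D3(BJ)/def2-SVP, 4.3 kcal/mol at B3LYP/6-31G(d), 0.5 kcal/mol at B3LYP-D3(BJ)/6-31G(d), 3.1 kcal/mol at ωB97X-D/def2-SVP and 5.3 kcal/mol at ωB97M-V/def2-TZVP. Taking each against the geometry's own level, going from B3LYP-D3(BJ)/def2-SVP to B3LYP/6-31G(d)//B3LYP-D3(BJ)/def2-SVP, in electronic energy in the gas phase, raises the barrier, counted from the separated molecules, by 3.8 kcal/mol. Next, going from B3LYP-D3(BJ)/def2-SVP to B3LYP-D3(BJ)/6-31G(d)//B3LYP-D3(BJ)/def2-SVP, in electronic energy in the gas phase, moves the barrier, counted from the separated molecules, by 0.0 kcal/mol, which counts as about the same. Finally, going from B3LYP-D3(BJ)/def2-SVP to ωB97X-D/def2-SVP//B3LYP-D3(BJ)/def2-SVP, in electronic energy in the gas phase, raises the barrier, counted from the separated molecules, by 2.6 kcal/mol.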